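Begin with the rings: `c1c2c(nc(n1)N1CCC(CC1)O)CCN(c1[cH:9][c:1](-[c:7]3[n:6]cc(C)c[c:2]3[CH3:8])[c:5](cc1)[Cl:4])C2`. A pyridine ring with two methyl groups holds, at C7, a benzene ring through its C1, and a single bond is all that joins them. That benzene ring carries a chlorine and, at the carbon beside C9, the nitrogen of a partly saturated ring fused to a pyrimidine. The pyrimidine in turn bears a piperidine with a hydroxyl group on the carbon opposite its nitrogen. Every figure you meet below belongs to one calculated path. Behind both energies and geometries stands a neural network potential named OrbMol v2. What moves here? The motion is the passage of two linked aromatic rings through one plane. And what flanks that bond? Around C1-C7, C2 bears a methyl group, N6 is bare, C5 bears a chlorine and C9 bears a hydrogen.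

The drawing now leaves you a few questions. Which edge of the benzene ring goes past which edge of the pyridine ring? At the transition state C5 faces N6 and C9 faces C2. How far do the rings turn along the way? The twist about C1-C7 goes from about 75° in the first minimum to 1° in the transition structure and to about 70° in the second minimum. At the transition state the torsion C5-C1-C7-C2 comes to 180°. How tight is each passage? At the transition state, where C5 meets N6, Cl4···N6 is down to 2.80 Å. Where C9 passes C2, the nearest approach is H9···H8 at 1.93 Å. What does the bond itself do? C1-C7 comes to 1.51 Å in the transition state, against 1.49 Å in the first minimum and 1.49 Å in the second minimum. And the angle at C1, on the hydrogen side? In the first minimum the angle C9-C1-C7 is 119°, at the saddle point 120°, in the second minimum 118°. The potential stands in for ωB97M-V in def2-TZVPD.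

Now turn to the energies. How high is the climb, and where does the path end? The measure is gas-phase electronic energy, from the starting form. Over this passage you pay a 14.2 kcal/mol barrier. A single initial conformer lies behind the barrier. The end lies at 0.1 kcal/mol against the start, which counts as level. The passage with C5 facing C2 was not computed.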